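Question: from the drawn structures alone, how high is the barrier for the attack of the azide anion on the propargylic bromide, and what does the transition state look like?

The forecaster could see the two reactants, `[N-:3]=[N+:8]=[N-:4]` and `C#C[CH2:9][Br:2]`, the two products, `C#C[CH2:9][N:3]=[N+:8]=[N-:4]` and `[Br-:2]`, the list of bonds that change, and the level and medium of the calculation. It could see no energy, no length and no bond order. The drawn structures say this much: N3 is a terminal nitrogen with a formal negative charge, C9 is a methylene carbon placed between the bromine and a carbon-carbon triple bond, N3-C9 forms, C9-Br2 breaks, and the bromine departs as an anion.

The forecaster reasoned that the neighbouring triple bond would stabilise the partial charges developing at the attacked carbon. It thought of the anion as a good nucleophile and of bromide as a good leaving group. The forecaster argued that the free anion would be well solvated in a polar continuum, so that the barrier should be counted from the free molecules. The barrier was expected to be moderate, and it was expected to lie under that of a plain primary bromide because of the propargylic assistance. For the geometry, the forecaster pictured both partial bonds as stretched beyond their resting lengths by comparable fractions. It reasoned that the entering nitrogen should stand somewhat farther out in fractional terms, because it thought of the reaction as exothermic and of the nucleophile as charged. The forecaster judged that the transition state would be central.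

Now the calculation, beginning with names: partner A is `[N-:3]=[N+:8]=[N-:4]`, which bears N3, N4 and N8, and partner B is `C#C[CH2:9][Br:2]`, which bears Br2 and C9. The geometry of the saddle point comes next. The optimised structure has an N3-C9 distance of 2.37 Å at the transition state, against an N3-C9 distance of 1.48 Å at the product end of the path. The blind forecast of 2.15 Å for N3-C9 at the transition state is 0.22 Å shorter than the calculated value. The bond to the leaving group starts with a C9-Br2 distance of 2.01 Å at the reactant end of the path and reaches a C9-Br2 distance of 2.54 Å at the transition state. On this second length, the forecast of 2.45 Å for C9-Br2 is 0.09 Å shorter than the calculated value and counts as a hit. The three atoms on the line of attack enclose an angle N3-C9-Br2 of 165° at the transition state.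

How far have the two bonds come in electronic terms? One convention is needed here: by bond order is meant the Wiberg bond order in the IAO basis, by charge the IAO charge, at B3LYP-D3(BJ)/ma-def2-SVP (with p functions on hydrogen). At the saddle point N3-C9 has covered 22% of the way to its product bond order at the transition state, and C9-Br2 has covered 55% of the way to its product bond order. On average the two forming and breaking bonds stand at 38% of their change in bond order. As to where the saddle point lies along the path: the blind forecast that the transition state would be central does not hold: the transition state is early.

The charge moves along with the bonds, for partner A has given up 0.31 e of charge at the transition state. The bromine goes from Br2 with a charge of -0.12 e at the reactant end of the path to Br2 with a charge of -0.61 e at the transition state.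

The energy remains. Its convention is as follows: energies are given in electronic energy at ωB97M-V/def2-TZVP//B3LYP-D3(BJ)/ma-def2-SVP (with p functions on hydrogen) in a conductor-like polarizable continuum model of acetonitrile, unless something else is named, and a barrier is counted from the separated molecules; the geometries were optimised in that medium too. The cost of reaching the saddle point can be divided between the two molecules, and the 0.2 kcal/mol of electronic energy to distort partner A, the 16.5 kcal/mol of electronic energy to distort partner B and the electronic interaction energy of -10.4 kcal/mol between them add up to the barrier of 6.3 kcal/mol in electronic energy above the separated molecules at B3LYP-D3(BJ)/ma-def2-SVP (with p functions on hydrogen) in a conductor-like polarizable continuum model of acetonitrile. The substitution as a whole has a reaction energy of -23.0 kcal/mol in electronic energy between the separate, relaxed molecules of the two sides at ωB97M-V/def2-TZVP//B3LYP-D3(BJ)/ma-def2-SVP (with p functions on hydrogen) in a conductor-like polarizable continuum model of acetonitrile. For the climb itself the calculation finds a barrier in electronic energy above the separated molecules at ωB97M-V/def2-TZVP//B3LYP-D3(BJ)/ma-def2-SVP (with p functions on hydrogen) in a conductor-like polarizable continuum model of acetonitrile that comes to 12.7 kcal/mol. The blind forecast of 16.0 kcal/mol for the barrier in electronic energy above the separated molecules at ωB97M-V/def2-TZVP//B3LYP-D3(BJ)/ma-def2-SVP (with p functions on hydrogen) in a conductor-like polarizable continuum model of acetonitrile lies 3.3 kcal/mol over the calculated value.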